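The bonds to be made and broken are named here by the atom labels of the drawn step, `C[N:9]=[C:7]=[N:2]c1ccoc1.C[C:8](=[O:10])[OH:3]>>C[NH:9]/[C:7](=[N:2]/c1ccoc1)[O:10][C:8](C)=[O:3]`. The step drawn here, read from left to right, is an addition of a carboxylic acid to a carbodiimide over a ring of six, giving the O-acylisourea. On the left stand two separate molecules. One is `C[N:9]=[C:7]=[N:2]c1ccoc1`, the carbodiimide, with C7 as its central carbon; N9 carries a methyl group, and N2 carries a furan ring, attached through a ring carbon that has no bond to the ring oxygen. The other is `C[C:8](=[O:10])[OH:3]`, acetic acid, the carboxylic acid of the step, with C8 as its carboxyl carbon. Of its two oxygens, O3 holds H3 and O10 is the carbonyl oxygen. On the right stands one molecule, `C[NH:9]/[C:7](=[N:2]/c1ccoc1)[O:10][C:8](C)=[O:3]`, the O-acylisourea. Two bonds form and one breaks. O3-H3 breaks, and H3 passes to the nitrogen that carries the methyl group, where N9-H3 is the new bond. The second new bond, C7-O10, joins the two molecules through the carbonyl oxygen of the acid. N9-C7 drops to a single bond. O10-C8 drops to a single bond as well, and C8-O3 rises to a double bond. The two oxygens of the acid thereby exchange their roles: O3 is the carbonyl oxygen of the product, and O10 is the bridge between C7 and C8. In this class two molecules become one; everything here is at B3LYP-D3(BJ)/def2-SVP in the gas phase, the geometries and harmonic frequencies too; both reaction energies are taken between the separate, relaxed molecules of the two sides, the reactant side's energy being taken off the product side's; 298.15 K, every species an ideal gas at 1 atm. This step has an electronic reaction energy of -22.1 kcal/mol; in free energy it stands at -6.5 kcal/mol: a correction of +15.6 kcal/mol. The entropy term alone comes to +13.6 kcal/mol: the product is one molecule where two moved and turned freely, and that motion is now vibration; the remaining +2.0 kcal/mol of the correction comes from zero-point energy and thermal enthalpy. Over 22,021 computed steps of every class in which two molecules become one (up to 28 non-hydrogen atoms), the median of the corrections is +18.1 kcal/mol and four in five fall between +16.1 kcal/mol and +19.7 kcal/mol; so a step of no known class is estimated by its electronic reaction energy plus 18.1 kcal/mol, with 2.0 kcal/mol as the margin. That count is mostly of cycloadditions, though, and a whole class of any kind can lie outside its margin, often at about 15 kcal/mol. Among 49 counted steps of this class the median correction is +15.1 kcal/mol; +14.5 kcal/mol to +16.5 kcal/mol holds four in five; this step's own correction lies inside that range. Knowing the class sharpens the estimate: add 15.1 kcal/mol to the electronic reaction energy of a further step to reach the one in free energy, margin 1.4 kcal/mol, as far as that range reaches from the median; neither margin says how accurate a reaction energy is at this level: each measures the spread of the correction. On this step the coarser rule gives -4.0 kcal/mol against -6.5 kcal/mol computed: 2.5 kcal/mol apart, outside the coarser rule's margin of 2.0 kcal/mol. Worked with the class's median, -22.1 kcal/mol plus 15.1 kcal/mol comes to -7.0 kcal/mol, 0.5 kcal/mol from the computed -6.5 kcal/mol, inside the class's margin of 1.4 kcal/mol; of the two the class's rule lands nearer.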